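In `O=[S:6]1(=O)[CH2:9][C:5](Cl)=[C:4](OC(F)(F)F)[CH2:8]1` the sulfur S6 carries two doubly bonded oxygens and sits between two methylene carbons, C8 and C9. C9 is bonded to C5, which bears a chlorine. C8 is bonded to C4, which bears the trifluoromethoxy group. C4 and C5 share a double bond. The ring of `O=S1(=O)CC(Cl)=C(OC(F)(F)F)C1` has five atoms.

The reaction as drawn is `O=[S:6]1(=O)[CH2:9][C:5](Cl)=[C:4](OC(F)(F)F)[CH2:8]1>>O=[S:6]=O.FC(F)(F)O[C:4]([C:5](Cl)=[CH2:9])=[CH2:8]`. The step drawn here, read from left to right, is a cheletropic loss of sulfur dioxide from a 3-sulfolene to a diene. C9-S6 and C8-S6 break. C9-C5 and C4-C8 each rise to a double bond, and C5-C4 drops to a single bond.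

How high is the saddle point of this step, and how far does that number depend on the way it is quoted? The level is ωB97M-V/def2-TZVP//B3LYP-D3(BJ)/def2-SVP in the gas phase and the energies are given in electronic energy, unless something else is named; a barrier is counted from the reactant at its lowest located minimum. For this step the calculation gives a barrier in electronic energy above the reactant at its lowest located minimum at ωB97M-V/def2-TZVP//B3LYP-D3(BJ)/def2-SVP in the gas phase that comes to 34.3 kcal/mol.

What does zero-point energy do to that number? The step has a barrier in electronic energy with zero-point energy above the reactant at its lowest located minimum at ωB97M-V/def2-TZVP//B3LYP-D3(BJ)/def2-SVP in the gas phase that comes to 32.1 kcal/mol.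

And the enthalpy? The enthalpy of activation is the enthalpy of the saddle point minus that of the reactant, each being its electronic energy with the zero-point and thermal energies and the pressure-volume term on top. Here the step stands at a barrier in enthalpy above the reactant at its lowest located minimum at ωB97M-V/def2-TZVP//B3LYP-D3(BJ)/def2-SVP in the gas phase that comes to 32.4 kcal/mol.

Free energy comes next, with its treatment of low modes and its standard state. With harmonic modes the step has a barrier in free energy (harmonic, 1 atm) above the reactant at its lowest located minimum at ωB97M-V/def2-TZVP//B3LYP-D3(BJ)/def2-SVP in the gas phase that comes to 31.8 kcal/mol. With the low modes treated after Grimme the step shows a barrier in free energy (low modes after Grimme, 1 atm) above the reactant at its lowest located minimum at ωB97M-V/def2-TZVP//B3LYP-D3(BJ)/def2-SVP in the gas phase that comes to 31.8 kcal/mol. Changing the standard state brings a barrier in free energy (harmonic, 1 M) above the reactant at its lowest located minimum at ωB97M-V/def2-TZVP//B3LYP-D3(BJ)/def2-SVP in the gas phase that comes to 31.8 kcal/mol and a barrier in free energy (low modes after Grimme, 1 M) above the reactant at its lowest located minimum at ωB97M-V/def2-TZVP//B3LYP-D3(BJ)/def2-SVP in the gas phase that comes to 31.8 kcal/mol.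

What happens when the structures stay and the level of theory changes? On the geometries optimised at B3LYP-D3(BJ)/def2-SVP, the saddle point's and those of the minima on both sides, the barrier in electronic energy above the reactant at its lowest located minimum in the gas phase comes to 20.0 kcal/mol at B3LYP-D3(BJ)/def2-SVP, 23.3 kcal/mol at B3LYP-D3(BJ)/6-31G(d), 28.4 kcal/mol at M06-2X/6-311+G(d,p) and 34.3 kcal/mol at ωB97M-V/def2-TZVP. Set against B3LYP-D3(BJ)/def2-SVP, B3LYP-D3(BJ)/6-31G(d)//B3LYP-D3(BJ)/def2-SVP raises the barrier, counted from the reactant at its lowest located minimum, by 3.4 kcal/mol, both in electronic energy in the gas phase. Set against B3LYP-D3(BJ)/def2-SVP, M06-2X/6-311+G(d,p)//B3LYP-D3(BJ)/def2-SVP raises the barrier, counted from the reactant at its lowest located minimum, by 8.5 kcal/mol, both in electronic energy in the gas phase.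

What does a surrounding continuum do to the step? Going from the gas phase to a conductor-like polarizable continuum model of acetonitrile at B3LYP-D3(BJ)/def2-SVP, in electronic energy, moves the barrier, counted from the reactant at its lowest located minimum, by 0.5 kcal/mol, which counts as about the same, and going from the gas phase to the SMD (solvation model based on density) continuum model of acetonitrile at B3LYP-D3(BJ)/def2-SVP, in electronic energy, moves the barrier, counted from the reactant at its lowest located minimum, by 0.7 kcal/mol, which counts as about the same. With the other solvent, going from the gas phase to a conductor-like polarizable continuum model of toluene at B3LYP-D3(BJ)/def2-SVP, in electronic energy, moves the barrier, counted from the reactant at its lowest located minimum, by 0.4 kcal/mol, which counts as about the same, and going from the gas phase to the SMD (solvation model based on density) continuum model of toluene at B3LYP-D3(BJ)/def2-SVP, in electronic energy, moves the barrier, counted from the reactant at its lowest located minimum, by 0.5 kcal/mol, which counts as about the same.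

Where does the step lead? The path ends at sulfur dioxide and the diene `C=C(Cl)C(=C)OC(F)(F)F`. For the step as a whole the calculation finds a reaction energy in electronic energy between the minima at the two ends of the path at ωB97M-V/def2-TZVP//B3LYP-D3(BJ)/def2-SVP in the gas phase that comes to 13.4 kcal/mol, and beside it stands a reaction energy in electronic energy between the minima at the two ends of the path at B3LYP-D3(BJ)/def2-SVP in the gas phase that comes to 1.0 kcal/mol.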